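The groups around the reacting atoms can be read from the two sides of the drawing: `N#CC[C:8](=[O:5])[CH:3]=[C:7]=[O:6].FC(F)(F)/[N:1]=[CH:9]/c1ccccc1>>N#CC[C:8]1=[CH:3][C:7](=[O:6])[N:1](C(F)(F)F)[C@@H:9](c2ccccc2)[O:5]1`. The step drawn here, read from left to right, is a [4+2] cycloaddition of an alpha-oxoketene with an imine to a 2,3-dihydro-1,3-oxazin-4-one.

What does the first molecule bring? `N#CC[C:8](=[O:5])[CH:3]=[C:7]=[O:6]` is an open chain. C7 is its ketene carbon, double-bonded to O6 and to C3. C3 carries one hydrogen and is joined to C8, a ketone carbon. C8 holds O5 as its carbonyl oxygen and bears a methylene group that carries the cyano group.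

What does the second molecule bring? In `FC(F)(F)/[N:1]=[CH:9]/c1ccccc1`, N1 and C9 are joined by the imine double bond. N1 bears a trifluoromethyl group. C9 bears one hydrogen and a phenyl ring.

What stands on the product side? The product `N#CC[C:8]1=[CH:3][C:7](=[O:6])[N:1](C(F)(F)F)[C@@H:9](c2ccccc2)[O:5]1` contains a ring of six atoms. The ring runs O5, C8, C3, C7, N1, C9 and back to O5.

Which bonds are new? O5-C9 forms, and C7-N1 forms. These two bonds join the molecules at both ends of the ring.

Which bonds are gone? No pair of atoms bonded on the left is parted on the right. C8-C3 rises to a double bond. O5-C8 drops to a single bond, C3-C7 drops to a single bond, and C9-N1 drops to a single bond.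

What sits at the reacting atoms in the product? C7 is a ring carbonyl carbon, with O6 as its oxygen and N1 as its neighbour. C9 is the stereocentre of the product as drawn, bonded to both ring heteroatoms, O5 and N1.

Only the level of the energy changes: the geometries are those of B3LYP-D3(BJ)/def2-SVP; the comparison is of electronic energies in the gas phase; a reaction energy is the difference between the separate, relaxed molecules of the two sides. This step's reaction energy reads -30.4 kcal/mol at B3LYP-D3(BJ)/def2-SVP and -27.5 kcal/mol at ωB97M-V/def2-TZVP; the shift is +2.9 kcal/mol. Among the 40 steps counted for this class, the shift has its median at +5.5 kcal/mol; +2.3 kcal/mol to +6.3 kcal/mol holds eight of ten; this step, one of those counted, lies inside that span. As to a further step of the class, the class's rule gives its reaction energy at ωB97M-V/def2-TZVP as the one at B3LYP-D3(BJ)/def2-SVP plus 5.5 kcal/mol, allowing 3.2 kcal/mol (how far the span above reaches from its median); that margin is on the change of level alone. This step by the rule: -30.4 kcal/mol plus 5.5 kcal/mol comes to -24.9 kcal/mol, where ωB97M-V/def2-TZVP gives -27.5 kcal/mol; 2.6 kcal/mol apart, inside the margin.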